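Two bonds have to be made in `CC(C)(C)[C:6]#[N+:9][N-:2]C.Br[C:3]#[CH:4]>>CC(C)(C)[c:6]1[n:9][n:2](C)[cH:4][c:3]1Br`: C6-C3 and N2-C4. The step drawn here, read from left to right, is a 1,3-dipolar cycloaddition of a nitrile imine to an alkyne.

Take the left-hand molecule, the nitrile imine. Its working end is a chain of three atoms: C6, N9 and N2. C6 carries a tert-butyl group and is drawn with a triple bond to N9. N9 carries the formal positive charge and has a single bond to N2. N2 carries the formal negative charge and a methyl group, and the molecule as a whole is neutral.

The partner is a small alkyne of two carbons. C3 carries a bromine atom, C4 carries a hydrogen atom, and C3-C4 is the triple bond between them.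

The labels show how the two ends pair up. C6, the carbon with the tert-butyl group, is joined to C3, the carbon with the bromine. N2, the nitrogen with the methyl group, is joined to C4, the carbon with the hydrogen. No atom leaves and no group moves: every atom of both molecules is there on the right. Neither C6-N9 nor C3-C4 stays a triple bond, yet C6 remains joined to N9 and C3 remains joined to C4.

What is new on the right is a five-membered ring closed by the two new bonds, with the two nitrogens side by side, the tert-butyl group and the bromine on neighbouring carbons, and the formal charges of N9 and N2 gone.

Counted from the separated molecules: electronic energies, gas phase, geometries from B3LYP-D3(BJ)/def2-SVP throughout. -1.6 kcal/mol: by so much this step's barrier moves from M06-2X/def2-TZVP, 7.6 kcal/mol, to ωB97M-V/def2-TZVP, 6.0 kcal/mol. For that change the class's median is -1.5 kcal/mol over 103 steps computed alike; eight of ten lie between -2.1 kcal/mol and -1.1 kcal/mol; this step lies inside that span. For a next step of this class computed alike: add the class's median to the barrier at M06-2X/def2-TZVP and allow for 0.6 kcal/mol: so near the sum came to the barrier at ωB97M-V/def2-TZVP in eight of ten or more of these steps. For this step too the sum came within the allowance: 6.1 kcal/mol, 0.1 kcal/mol from its barrier at ωB97M-V/def2-TZVP.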